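Let us put the step on the board and read it slowly: `c1ccc(OC)cc1CN1CCO[c:8]2[cH:2][c:1](ccc2C1=O)-c1ccc(nc1)F.[CH3:7]>>C(c1cccc(OC)c1)N1C(=O)C2C=C[C:1](c3cnc(F)cc3)[C@@H:2]([C:8]=2OCC1)[CH3:7]`.

The forecaster's first thought was that C2 would change from planar toward tetrahedral as the new C2-C7 bond formed. In kind, the step is an attack of a small carbon radical at a ring carbon of a six-membered aromatic ring.

The forecaster thought the step should be exergonic or close to it, so it expected an early transition state. It pictured the methyl carbon at a long distance from the ring and only slightly pyramidalized.

We stay with the choice of site for a moment. The forecaster judged C2 a favourable place for attack. It reasoned that attack there would put the unpaired electron on C1, on C8 and on the ring carbon para to C2. The forecaster expected delocalization into the pyridine ring from C1 and modest help from the oxygen on C8. It also expected some help from the carbonyl near the para carbon, probably mistakenly, since that group sits meta to C2, where it cannot delocalize the unpaired electron. The forecaster reasoned that an early transition state would feel only part of this help, so it expected the electronic barrier to lie only a little below that of plain benzene. The forecaster assumed that the ortho substituents would add slight resistance to so small a radical.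

We then come to free energy. The forecaster argued that two species merging into one would pay a large entropic penalty, and it expected new low-frequency modes in the transition state to offset part of that penalty.

Now to the calculation: the zero is the isolated molecules, in gas-phase free energy (low modes treated after Grimme, 298 K, 1 atm). The neural network potential OrbMol v2 yielded both geometries and energies.

We take the height of the step before anything else. The climb comes out as a 17.6 kcal/mol barrier. The blind forecast of 16.5 kcal/mol for the barrier came out 1.1 kcal/mol too low. Between the two sides the calculation returns a -7.4 kcal/mol reaction energy, between the separated, relaxed molecules of both sides. The barrier belongs to one initial conformer.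

Next we set three pictures of the ring side by side. Around C2 we read a C2-C1 distance of 1.38 Å at the reactant end and a C8-C2 distance of 1.40 Å at the reactant end of the path. The next picture has C2-C1 measuring 1.40 Å at the saddle and a C8-C2 distance of 1.42 Å in the transition structure. The third picture has a C2-C1 separation of 1.50 Å in the path's last minimum and a C8-C2 distance of 1.51 Å in the path's last minimum, with C2-C7 of length 1.55 Å at the path's end.

What remains is the new bond in the middle picture. Here the computed structure shows a C2-C7 distance of 2.23 Å in the transition structure. The forecast of 2.31 Å for C2-C7 came out 0.08 Å too long. The potential was built to copy ωB97M-V/def2-TZVPD. To match DFT on similar steps, the energy of the separated reactants was raised by four tenths of a kcal/mol.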